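The ring of atoms in which the bonds change closes across the reaction `Br[c:1]1o[cH:7][cH:6][cH:4]1.N#C[CH:9]=[CH2:5]>>N#C[C@H:9]1[C@@H:7]2O[C@@:1](Br)([CH:4]=[CH:6]2)[CH2:5]1`. As drawn, from left to right, this step is a Diels-Alder reaction. Six atoms make up that ring at the transition state: C1, C4, C6 and C7 of the furan, C5 and C9 of the alkene. On the left stand a furan with one bromine substituent, `Br[c:1]1[cH:4][cH:6][cH:7]o1`, and acrylonitrile, `[CH2:5]=[CH:9]C#N`, a two-carbon alkene with a cyano group at one end. In the furan, C1 carries the bromine and C7 carries a hydrogen. In the alkene, C9 carries the cyano group and C5 is the methylene end. The methylene end bonds to the bromine-bearing carbon, and C1-C5 forms. The cyano-bearing carbon bonds to the other furan carbon, and C7-C9 forms. In the localised drawing of the furan, C1-C4 drops to a single bond, C6-C7 drops to a single bond and C4-C6 rises to a double bond. In the alkene, C5-C9 drops to a single bond. The product, `N#C[C@@H:9]1[CH2:5][C@:1]2(Br)[CH:4]=[CH:6][C@H:7]1O2`, is a bicycle: a six-membered carbocycle with an oxygen bridge spanning C1 and C7, and C1 is now a quaternary bridgehead carbon. The cyano group on C9 is the reference group for the shape of the transition state, which is endo. In this class two molecules become one; both reaction energies are differences between the separate, relaxed molecules of the two sides, product side less reactant side; everything here is at B3LYP-D3(BJ)/def2-SVP in the gas phase, the geometries and harmonic frequencies too. The electronic reaction energy of this step, -12.7 kcal/mol, becomes -8.9 kcal/mol with zero-point energy: the correction amounts to +3.8 kcal/mol. The correction is a change in zero-point energy, the energy that every vibration keeps even at absolute zero: where two molecules join, part of their translation and rotation turns into new vibrations, which add to the product side's zero-point energy. For the 22,029 computed steps of whatever class in which two molecules become one, the largest with 28 non-hydrogen atoms, the median correction is +4.5 kcal/mol, four in five from +3.4 kcal/mol to +5.6 kcal/mol; a step of an unknown class can go by this: add 4.5 kcal/mol to its electronic reaction energy, give or take 1.1 kcal/mol. That count is mostly of cycloadditions, though, and a whole class of any kind can lie outside its margin. The 4,083 steps counted for this class have their median correction at +5.1 kcal/mol, and four in five of the corrections lie between +3.6 kcal/mol and +5.6 kcal/mol; the step told here stands inside that range. The class's rule gives a further step's reaction energy with zero-point energy as its electronic reaction energy plus 5.1 kcal/mol, give or take 1.5 kcal/mol, as far as that range reaches from the median; such a margin covers the correction alone and says nothing of how accurate either reaction energy is. For this step the count of molecules alone leads to -8.2 kcal/mol, the calculation to -8.9 kcal/mol: a gap of 0.7 kcal/mol, inside the count's margin of 1.1 kcal/mol. With the class's median instead, -12.7 kcal/mol plus 5.1 kcal/mol makes -7.6 kcal/mol, 1.3 kcal/mol away from the computed -8.9 kcal/mol, inside the class's margin of 1.5 kcal/mol; on this step the rule by the count of molecules is the closer of the two.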